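As drawn, the reactant `COC[C:5]([O:9][CH2:1][CH:6]=[CH2:7])=[CH2:4]` joins two alkene units through one oxygen. O9 is bonded on one side to C5, which carries a terminal methylene, C4, and a methoxymethyl group. On the other side O9 is bonded to C1, the saturated carbon of an allyl group that runs on through C6 to the terminal methylene C7 and bears only hydrogen. In the product `COC[C:5](=[O:9])[CH2:4][CH2:7][CH:6]=[CH2:1]` the allyl group is attached to C4 by its other end, and C5 has become a ketone carbon. C4-C7 forms. O9-C1 breaks. C5-O9 rises to a double bond, and C4-C5 drops to a single bond. In the allyl part, C1-C6 rises to a double bond, and C6-C7 drops to a single bond. At the transition state the reacting atoms form a ring of six atoms, in the chair shape.

What would one expect from these structures alone? The forecaster reasoned that the methoxymethyl group on C5 should neither help nor hinder the shift much. It reasoned that the exchange of a carbon-carbon double bond for a carbonyl group should make the reaction strongly downhill, and that this should bring the barrier down somewhat and place the transition state early. The forecaster thought that the compact cyclic transition state would be stabilised a little further by the small basis set and the dispersion correction. The forecaster pictured a somewhat dissociative transition state, so it expected the cleavage of O9-C1 to change before the making of C4-C7. The forecaster assumed that no intermediate or plateau would interrupt the path, so that the bonds would change in one stage.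

Following the path calls for two conventions. For the bonding and the charges, the bond orders are of Wiberg's kind, in the IAO basis and the charges are IAO charges. For the energy scale, energies are given in electronic energy at B3LYP-D3(BJ)/def2-SVP in the gas phase, unless something else is named, and a barrier is counted from the minimum at the reactant end of the path.

The place to begin is the reactant end of the stretch, with attention to the gap between the two methylene ends and to the ether bond across the ring: 3% into the stretch of the path in which the bonds change, the electronic energy at B3LYP-D3(BJ)/def2-SVP in the gas phase stands at 13.3 kcal/mol above the minimum at the reactant end of the path; C4-C7 is 2.70 Å long (bond order 0.05), O9-C1 is 1.48 Å long (0.88).

The next thing to ask is where the top of the path lies. In the calculation, the transition state comes at 41% of the stretch of the path in which the bonds change. On this location, the blind forecast that the transition state would be early does not hold: judged by how far the bond changes have come, the transition state is central. The saddle point stands for a barrier of 25.8 kcal/mol in electronic energy above the minimum at the reactant end of the path at B3LYP-D3(BJ)/def2-SVP in the gas phase. A single-point energy on the same geometry yields a barrier of 30.4 kcal/mol in electronic energy above the minimum at the reactant end of the path at ωB97M-V/def2-TZVP//B3LYP-D3(BJ)/def2-SVP in the gas phase. Regarding the height, the blind forecast of 26.0 kcal/mol for the barrier in electronic energy above the minimum at the reactant end of the path at B3LYP-D3(BJ)/def2-SVP in the gas phase lies 0.2 kcal/mol over the calculated value and counts as a hit.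

How do the two bonds share the stretch? C4-C7 is half changed at 54% of the stretch of the path in which the bonds change. O9-C1 is half changed at 41% of that stretch. As to the sequence, the blind forecast that O9-C1 would change before C4-C7 along the path has the numbers leaning in its favour: they put O9-C1 ahead, though not by enough on every measure for a firm call.

Beyond the saddle point the same two distances are worth reading again, now on the product side: 74% into the stretch of the path in which the bonds change, the electronic energy at B3LYP-D3(BJ)/def2-SVP in the gas phase stands at 11.9 kcal/mol above the minimum at the reactant end of the path; C4-C7 is 1.94 Å long (bond order 0.74), O9-C1 is 2.21 Å long (0.12).

There remains the form of the path as a whole. The blind forecast that the path would run in one stage holds: along the path the bonds change in one stage.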